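`C/[N:8]=[N+:2](\C)[N-:6]C.[CH2:4]=[CH2:3]`

A methyl group sits on each of N8, N2 and N6 in `C/[N:8]=[N+:2](\C)[N-:6]C.[CH2:4]=[CH2:3]>>C[N:8]1[N:2](C)[N:6](C)[CH2:3][CH2:4]1`, and C3 and C4 bear hydrogen alone.

The step drawn here, read from left to right, is a 1,3-dipolar cycloaddition of an azimine to an alkene.

Where do the formal charges lie? In the chain of three nitrogens, N8 is joined to N2 by a double bond and N2 to N6 by a single bond; N2 bears the positive charge and N6 the negative one. C3 and C4, the two methylene ends of the alkene, share a double bond.

Which bonds form? Two bonds form: N8-C4 and N6-C3, each joining an end of the chain to a methylene end.

What becomes of the double bonds? N8-N2 drops to a single bond, and C4-C3 drops to a single bond.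

And the product? `C[N:8]1[CH2:4][CH2:3][N:6](C)[N:2]1C` is a neutral five-membered ring whose atoms run N8, N2, N6, C3, C4.

Every barrier here is an electronic energy at B3LYP-D3(BJ)/def2-SVP; a barrier is counted from the separated molecules; the structures are the gas-phase ones throughout, and a solvent model is laid on them in single-point calculations.

For this step a barrier of 14.2 kcal/mol in the gas phase stands beside one of 16.6 kcal/mol in a conductor-like polarizable continuum model of acetonitrile, and the shift is +2.4 kcal/mol.

In the class as counted, 203 steps, this change of medium moves the barrier by +4.1 kcal/mol in the median; +1.7 kcal/mol to +6.3 kcal/mol covers eight of ten steps; this step is one of the counted; it lies within that span.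

For a further step that belongs to this class, the barrier in the gas phase plus 4.1 kcal/mol serves as the estimate of the one in the conductor-like model of acetonitrile; the margin that goes with the estimate is 2.4 kcal/mol (so far does the span reach from its median); such a margin leaves the continuum model's own error aside; at 2.4 kcal/mol the margin is over half of the median's 4.1 kcal/mol: the rule says which way the barrier shifts rather than how far.

This step's barrier by the rule is 14.2 kcal/mol plus 4.1 kcal/mol, which is 18.3 kcal/mol; the barrier computed in the conductor-like model of acetonitrile is 16.6 kcal/mol; the two lie 1.7 kcal/mol apart, inside the margin; had nothing been added, 2.4 kcal/mol would lie between the two.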